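In the bicyclic lactone `CO[C@H]1[C@H](C=O)[C@H:2]2[C:1](=O)[O:5][C@@H:4]1[CH:3]=[CH:6]2`, C1 is the carbonyl carbon of the lactone and O5 is its ring oxygen. C2 is bonded to C1, to the alkene carbon C6 and to the ring carbon that bears the formyl group. C4 is bonded to O5, to the alkene carbon C3 and to the ring carbon that bears the methoxy group. The step as drawn is `CO[C@H]1[C@H](C=O)[C@H:2]2[C:1](=O)[O:5][C@@H:4]1[CH:3]=[CH:6]2>>O=[C:1]=[O:5].CO[C@H]1[C@H](C=O)[CH:2]=[CH:6][CH:3]=[CH:4]1`. The step drawn here, read from left to right, is a retro-Diels-Alder loss of carbon dioxide from the bicyclic adduct of a 2-pyrone and an alkene. Two bonds break, C2-C1 and C4-O5, and C1 and O5 leave as part of carbon dioxide. In the ring that stays behind, C6-C3 drops to a single bond, C2-C6 rises to a double bond and C3-C4 rises to a double bond; in the carbon dioxide that leaves, C1-O5 rises to a double bond.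

From these structures the forecaster expected C4-O5 to change ahead of C2-C1. The forecaster reasoned that the carbon-oxygen bond would be the weaker and more polar of the two, and that allylic character developing at C4 would assist its cleavage. The forecaster judged C2-C1 to be stiffer and less polarized. The methoxy group next to C4 was mistakenly thought to reinforce this ordering by stabilizing positive character there; it sits on a saturated carbon, so it cannot donate to C4 by resonance and instead withdraws electron density inductively. The forecaster expected a central transition state because both bonds would have to be substantially broken before the new pi system could form. The forecaster pictured a single transition state on a path in one stage.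

The level is B3LYP-D3(BJ)/def2-SVP in the gas phase, the energies are given in electronic energy and a barrier is counted from the minimum at the reactant end of the path, unless something else is named. By bond order is meant the Wiberg bond order in the IAO basis. The two bonds to watch along the path are C2-C1 and C4-O5. 3% into the stretch of the path in which the bonds change, the electronic energy at B3LYP-D3(BJ)/def2-SVP in the gas phase stands at 7.7 kcal/mol above the minimum at the reactant end of the path; C2-C1 is 1.54 Å long (bond order 0.91), C4-O5 is 1.62 Å long (0.81).

Where does the transition state lie? The transition state lies at 53% of the stretch of the path in which the bonds change. There, C4-O5 is further along than C2-C1 at the transition state. The blind forecast that the transition state would be central holds: at the transition state the two breaking bonds stand, on average, at 56% of their change in bond order; under 40% counts as early and over 60% as late, so it is central; the per cent of the stretch measures something else, the place on the way.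

How high does the path climb? The calculation gives a barrier of 40.0 kcal/mol in electronic energy above the minimum at the reactant end of the path at ωB97M-V/def2-TZVP//B3LYP-D3(BJ)/def2-SVP in the gas phase. Beside it stands a barrier of 32.4 kcal/mol in electronic energy above the minimum at the reactant end of the path at B3LYP-D3(BJ)/def2-SVP in the gas phase. The blind forecast of 33.0 kcal/mol for the barrier in electronic energy above the minimum at the reactant end of the path at B3LYP-D3(BJ)/def2-SVP in the gas phase was 0.6 kcal/mol too high, which counts as a hit.

Do the two breaking bonds change together or one after the other? C4-O5 reaches half of its change at 39% of the stretch of the path in which the bonds change, while C2-C1 reaches half of its change at 59% of that stretch. The blind forecast that C4-O5 would change before C2-C1 along the path holds: along the path C2-C1 lags behind C4-O5. As for the shape of the path, the forecast that the path would run in one stage holds: along the path the bonds change in one stage.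

The next place to look at C2-C1 and C4-O5 lies on the far side of the transition state. 74% into the stretch of the path in which the bonds change, the electronic energy at B3LYP-D3(BJ)/def2-SVP in the gas phase stands at 26.2 kcal/mol above the minimum at the reactant end of the path; C2-C1 is 2.08 Å long (bond order 0.26), C4-O5 is 2.30 Å long (0.09). At 74% of that stretch the path is not yet at its end: the energy there lies 37.0 kcal/mol above the minimum at the product end of the path. The step has a reaction energy that comes to -10.8 kcal/mol in electronic energy between the minima at the two ends of the path at B3LYP-D3(BJ)/def2-SVP in the gas phase.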